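Start with what is drawn: `COC(=O)C[N+:4](=[CH2:1])[O-:8].C[CH:5]=[CH2:3]>>COC(=O)C[N:4]1[CH2:1][CH2:3][C@@H:5](C)[O:8]1`. In `[CH2:1]=[N+:4]([O-:8])CC(=O)OC`, C1 is a methylene end, double-bonded to N4, which has a formal positive charge. O8 sits on N4 with a formal negative charge, and N4 also bears a methylene arm that ends in a methyl ester. In `[CH2:3]=[CH:5]C`, C3 is a methylene end and C5 carries the one methyl group. The two new bonds are C1-C3 and O8-C5. C1-N4 and C3-C5 each drop to a single bond. The product `COC(=O)CN1CC[C@@H](C)O1` has a five-membered ring, with the ester arm still on nitrogen and the methyl on the ring carbon bonded to oxygen.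

As drawn, from left to right, this step is a 1,3-dipolar cycloaddition of a nitrone to an alkene.

The forecaster judged this nitrone to be quite reactive. It reasoned that the ester would only slightly lower the nitrone's orbital energies. It thought the alkene would give an interaction that was not strongly polarized, and it expected a barrier in the normal range for unactivated partners. The forecaster also expected a decidedly downhill reaction, because two pi bonds would become two sigma bonds.

Now for the figures. What follows is electronic energy at ωB97M-V/def2-TZVP on geometries from B3LYP-D3(BJ)/def2-SVP in the gas phase, with each barrier counted from the separated molecules, wherever nothing else is named. The path computed for this step runs through the endo saddle point, though the exo one is lower in energy.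

The calculation finds a 12.1 kcal/mol barrier above the separated molecules, in electronic energy at ωB97M-V/def2-TZVP//B3LYP-D3(BJ)/def2-SVP in the gas phase. The blind forecast of 15.5 kcal/mol for the barrier in electronic energy above the separated molecules at ωB97M-V/def2-TZVP//B3LYP-D3(BJ)/def2-SVP in the gas phase came out 3.4 kcal/mol too high.

With zero-point energy counted, the step shows a 13.6 kcal/mol barrier above the separated molecules, in electronic energy with zero-point energy at ωB97M-V/def2-TZVP//B3LYP-D3(BJ)/def2-SVP in the gas phase. Enthalpy comes next, with a 12.9 kcal/mol barrier above the separated molecules, in enthalpy at ωB97M-V/def2-TZVP//B3LYP-D3(BJ)/def2-SVP in the gas phase.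

The free energy of activation is the free energy of the transition state minus that of the starting molecules, at a chosen temperature and standard state.

The harmonic treatment gives a 25.9 kcal/mol barrier above the separated molecules, in free energy (harmonic, 1 atm) at ωB97M-V/def2-TZVP//B3LYP-D3(BJ)/def2-SVP in the gas phase. The other treatment of the low modes gives a 26.4 kcal/mol barrier above the separated molecules, in free energy (low modes after Grimme, 1 atm) at ωB97M-V/def2-TZVP//B3LYP-D3(BJ)/def2-SVP in the gas phase. The other standard state gives a 24.0 kcal/mol barrier above the separated molecules, in free energy (harmonic, 1 M) at ωB97M-V/def2-TZVP//B3LYP-D3(BJ)/def2-SVP in the gas phase. Its low-mode counterpart is a 24.6 kcal/mol barrier above the separated molecules, in free energy (low modes after Grimme, 1 M) at ωB97M-V/def2-TZVP//B3LYP-D3(BJ)/def2-SVP in the gas phase.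

Now keep the geometries and change the method. The barrier in electronic energy above the separated molecules in the gas phase, always with the saddle point and the minima on both sides as optimised at B3LYP-D3(BJ)/def2-SVP, comes to 6.5 kcal/mol at B3LYP-D3(BJ)/def2-SVP, 5.7 kcal/mol at B3LYP-D3(BJ)/6-31G(d), 12.5 kcal/mol at M06-2X/def2-TZVP, 9.2 kcal/mol at PBE0-D3(BJ)/def2-TZVP and 12.1 kcal/mol at ωB97M-V/def2-TZVP. Staying with the same functional, going from B3LYP-D3(BJ)/def2-SVP to B3LYP-D3(BJ)/6-31G(d)//B3LYP-D3(BJ)/def2-SVP, in electronic energy in the gas phase, moves the barrier, counted from the separated molecules, by 0.8 kcal/mol: the two values count as about the same. Switching functional, going from B3LYP-D3(BJ)/def2-SVP to M06-2X/def2-TZVP//B3LYP-D3(BJ)/def2-SVP, in electronic energy in the gas phase, raises the barrier, counted from the separated molecules, by 6.0 kcal/mol. In the same way, going from B3LYP-D3(BJ)/def2-SVP to PBE0-D3(BJ)/def2-TZVP//B3LYP-D3(BJ)/def2-SVP, in electronic energy in the gas phase, raises the barrier, counted from the separated molecules, by 2.7 kcal/mol.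

Solvent comes last. Going from the gas phase to a conductor-like polarizable continuum model of acetonitrile at B3LYP-D3(BJ)/def2-SVP, in electronic energy, raises the barrier, counted from the separated molecules, by 3.6 kcal/mol. Next, going from the gas phase to the SMD (solvation model based on density) continuum model of acetonitrile at B3LYP-D3(BJ)/def2-SVP, in electronic energy, raises the barrier, counted from the separated molecules, by 3.2 kcal/mol. Then, going from the gas phase to a conductor-like polarizable continuum model of toluene at B3LYP-D3(BJ)/def2-SVP, in electronic energy, raises the barrier, counted from the separated molecules, by 1.9 kcal/mol. Finally, going from the gas phase to the SMD (solvation model based on density) continuum model of toluene at B3LYP-D3(BJ)/def2-SVP, in electronic energy, raises the barrier, counted from the separated molecules, by 1.9 kcal/mol.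

That leaves the product. The step has a reaction energy that comes to -34.1 kcal/mol between the minima at the two ends of the path, in electronic energy at ωB97M-V/def2-TZVP//B3LYP-D3(BJ)/def2-SVP in the gas phase. The geometry's own method has a reaction energy that comes to -29.0 kcal/mol between the minima at the two ends of the path, in electronic energy at B3LYP-D3(BJ)/def2-SVP in the gas phase. The two sides have a reaction energy that comes to -38.3 kcal/mol between the separate, relaxed molecules of the two sides, in electronic energy at ωB97M-V/def2-TZVP//B3LYP-D3(BJ)/def2-SVP in the gas phase. The blind forecast of -30.0 kcal/mol for the reaction energy in electronic energy between the separate, relaxed molecules of the two sides at ωB97M-V/def2-TZVP//B3LYP-D3(BJ)/def2-SVP in the gas phase came out 8.3 kcal/mol too high.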